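A forecaster looking at this step could see the structures, the bonds that change, the level and the medium; it could see no number of the calculation. The drawing is `C[B:3](c1cccc(F)c1)[CH2:1][C:8]#[N:9]>>C[B:3](c1cccc(F)c1)[N:9]=[C:8]=[CH2:1]`. On the left, boron B3 carries a methyl group, a fluorophenyl ring and the methylene carbon C1, and C1 carries the cyano group, with C8 triple-bonded to N9. On the right, B3 sits on N9, and C1, C8 and N9 form a chain of two double bonds that ends in a methylene group. So B3-N9 forms and B3-C1 breaks, while C1-C8 rises to a double bond and the triple bond C8-N9 becomes a double bond. As drawn, from left to right, this step is a 1,3 shift of boron from carbon to nitrogen in alpha-boryl nitriles.

The forecaster pictured the empty orbital on boron reaching across to both ends, C1 and N9. It reasoned that bending the stiff nitrile at C8 should cost energy and that this cost would largely set the barrier. The forecaster argued that the fluorophenyl ring would push electron density into the empty orbital, and that this would make boron a poorer partner for N9 and raise the barrier somewhat. It judged that the triple bond lost and the bond gained between boron and nitrogen would roughly balance. The forecaster reasoned that a balanced step should have B3-C1 stretched well beyond its normal length and B3-N9 still long. With neither bond dominating, the transition state should be central.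

The calculation locates a saddle point with a single imaginary frequency of 283i cm-1, and the path runs in one stage. The setting, unless another is named: electronic energy, ωB97X-D/def2-TZVP//B3LYP-D3(BJ)/def2-SVP, the gas phase, with a barrier measured from the minimum at the reactant end of the path. For the height of this step, the computed path has a barrier that comes to 27.9 kcal/mol above the minimum at the reactant end of the path, in electronic energy at ωB97X-D/def2-TZVP//B3LYP-D3(BJ)/def2-SVP in the gas phase. The blind forecast of 22.0 kcal/mol for the barrier in electronic energy above the minimum at the reactant end of the path at ωB97X-D/def2-TZVP//B3LYP-D3(BJ)/def2-SVP in the gas phase came out 5.9 kcal/mol too low.

Now the bond that has to go. The optimised structures have B3-C1 measuring 1.61 Å at the reactant end of the path, and then B3-C1 measuring 2.06 Å at the transition state. The forecast of 1.90 Å for B3-C1 came out 0.16 Å too short.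

On the nitrogen side, the path ends with B3-N9 measuring 1.40 Å at the product end of the path, and the saddle point has B3-N9 measuring 1.71 Å at the transition state. The forecast of 1.80 Å for B3-N9 came out 0.09 Å too long, which counts as a hit.

What do the electrons do along the way? The charges are IAO charges and the bond orders are of Wiberg's kind, in the IAO basis, at B3LYP-D3(BJ)/def2-SVP. The two bonds to boron show a B3-C1 bond order of 0.44 at the transition state and a B3-N9 bond order of 0.59. Along the carbon chain the calculation has a C1-C8 bond order of 1.38 and a C8-N9 bond order of 2.20. Boron itself starts with a charge of 0.33 e on B3 at the reactant end of the path and comes to a charge of 0.32 e on B3 at the transition state. The methylene carbon starts with a charge of -0.41 e on C1 at the reactant end of the path and comes to a charge of -0.36 e on C1 at the transition state. Nitrogen has a charge of -0.25 e on N9 at the reactant end of the path and a charge of -0.25 e on N9 at the transition state.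

The motion at the saddle point comes next. Of the stretching of the two forming and breaking bonds in the imaginary mode, B3-C1 makes up 78%, and of the stretching of the two forming and breaking bonds in the imaginary mode, B3-N9 makes up 22%.

Where, then, does the structure stand between the two ends? B3-C1 has covered 60% of the way to its product bond order at the transition state, and B3-N9 has covered 47% of the way to its product bond order. For the pair of bonds, the calculation gives a synchronicity of 0.87 at the transition state. On average the two forming and breaking bonds stand at 53% of their change in bond order at the transition state. The blind forecast that the transition state would be central holds: the transition state is central.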